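Reading the groups off the drawing: one quaternary carbon carries an acetyl group, a hydroxymethyl group and two methyl groups, and the reaction as labelled is `C[C:4](=O)[C:8](C)(C)[CH2:2][OH:5]>>C[C:8](C)=[CH2:2].C[C:4](=O)[OH:5]`. Sorted by what happens to the bonds, this step stands with steps that start from one molecule, from two public data sets, recomputed alike, in which likewise a carbon-oxygen bond forms, a carbon-carbon bond breaks, a carbon-oxygen bond breaks and a carbon-carbon single bond becomes a double bond. Membership goes by the changing bonds and by which of them share an atom, not by what else the molecule bears; the largest member has 10 non-hydrogen atoms. The reactant is a neutral open-chain hydroxy ketone. C4 is the ketone carbon: it holds the carbonyl oxygen and a methyl group, and its third bond goes to C8. C8 is the quaternary centre, bonded to C4, C2 and the two methyl groups. C2 is a methylene carbon bonded to C8 and O5, and O5 is the hydroxyl oxygen, with its hydrogen. The four reacting atoms run as a chain O5, C2, C8, C4, and the reactant has no bond between the two chain ends. C4-O5 forms between those ends, while C8-C4 and C2-O5 break, and C8-C2 rises to a double bond. At the saddle point these four atoms make up a ring. The products are two molecules. One is isobutene, with the two methyl groups on C8 and two hydrogens on C2. The other is acetic acid, where C4 now bears O5 as its hydroxyl oxygen beside the carbonyl oxygen and the methyl group. Electronic energies in the gas phase, barriers from the minimum at the reactant end of the path; both levels on geometries from B3LYP-D3(BJ)/def2-SVP. From B3LYP-D3(BJ)/def2-SVP to ωB97M-V/def2-TZVP this step's barrier goes from 60.6 kcal/mol to 64.7 kcal/mol: by +4.1 kcal/mol. In its class, 343 steps computed alike, the same change comes to +3.6 kcal/mol in the median and to between +0.9 kcal/mol and +6.6 kcal/mol in eight of ten: this step lies inside that span. Take the barrier at B3LYP-D3(BJ)/def2-SVP of a next step computed alike and add the median of its class; the barrier at ωB97M-V/def2-TZVP should lie within 3.0 kcal/mol of that: it held in eight of ten or more of these steps. If nothing is added, this step's barrier at B3LYP-D3(BJ)/def2-SVP is 4.1 kcal/mol off the one at ωB97M-V/def2-TZVP; once the median is added the distance is 0.5 kcal/mol (the sum: 64.2 kcal/mol): within the allowance. The 343 steps counted include this step.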